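Start with what sits on the reacting atoms in this reaction: `CS(=O)(=O)[C:2]([CH:1]=[CH2:7])=[CH2:8].CC(=O)OC[CH:3]=[O:6]>>CC(=O)OC[C@@H:3]1[CH2:7][CH:1]=[C:2](S(C)(=O)=O)[CH2:8][O:6]1`. C2 carries the methylsulfonyl group and is joined to C1 and to the methylene end C8. C1 has a double bond to the other methylene end, C7. Neither methylene end carries a substituent. In the aldehyde, C3 carries the acetoxymethyl group and has a double bond to O6.

The drawing fixes which end meets which: C7 goes to C3, and C8 goes to O6. Two bonds form, C7-C3 and C8-O6. C1-C2 rises to a double bond. C7-C1 drops to a single bond, C2-C8 drops to a single bond, and C3-O6 drops to a single bond. The new ring runs O6, C3, C7, C1, C2, C8, and the sulfonyl group stays on C2, now part of the ring double bond. As drawn, from left to right, this step is a hetero-Diels-Alder reaction of a diene with a heterodienophile.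

The saddle point and the minima on both sides were optimised at B3LYP-D3(BJ)/def2-SVP. At that saddle point the reacting atoms form a ring of six atoms, and its shape is endo, with acetoxymethyl as the reference group. Every other level here is a single-point energy on those structures.

Anyone planning this reaction has two questions. How high is the barrier, and how much energy does the step release? A third comes on reading any paper: how far do those figures differ from level to level?

The setting, unless another is named: electronic energy, B3LYP-D3(BJ)/def2-SVP, the gas phase, with a barrier measured from the separated molecules. The calculation starts from a barrier of 13.6 kcal/mol above the separated molecules, in electronic energy at B3LYP-D3(BJ)/def2-SVP in the gas phase. Beside it stands a reaction energy of -32.1 kcal/mol between the separate, relaxed molecules of the two sides, in electronic energy at B3LYP-D3(BJ)/def2-SVP in the gas phase.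

The basis set is the next thing to change, which brings in B3LYP-D3(BJ)/def2-TZVP. What do the two figures read there? The step now carries a barrier of 18.4 kcal/mol above the separated molecules, in electronic energy at B3LYP-D3(BJ)/def2-TZVP//B3LYP-D3(BJ)/def2-SVP in the gas phase. For the two sides there is a reaction energy of -23.6 kcal/mol between the separate, relaxed molecules of the two sides, in electronic energy at B3LYP-D3(BJ)/def2-TZVP//B3LYP-D3(BJ)/def2-SVP in the gas phase. Set against B3LYP-D3(BJ)/def2-SVP, B3LYP-D3(BJ)/def2-TZVP//B3LYP-D3(BJ)/def2-SVP raises the barrier, counted from the separated molecules, by 4.8 kcal/mol; both barriers are in electronic energy in the gas phase.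

Three further levels use that basis set, each with a functional of its own. Taking them in turn, the step shows a barrier of 19.8 kcal/mol above the separated molecules, in electronic energy at M06-2X/def2-TZVP//B3LYP-D3(BJ)/def2-SVP in the gas phase. Its two sides come to a reaction energy of -30.7 kcal/mol between the separate, relaxed molecules of the two sides, in electronic energy at M06-2X/def2-TZVP//B3LYP-D3(BJ)/def2-SVP in the gas phase. Set against B3LYP-D3(BJ)/def2-SVP, M06-2X/def2-TZVP//B3LYP-D3(BJ)/def2-SVP raises the barrier, counted from the separated molecules, by 6.2 kcal/mol; both barriers are in electronic energy in the gas phase.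

The next level gives a barrier of 15.0 kcal/mol above the separated molecules, in electronic energy at PBE0-D3(BJ)/def2-TZVP//B3LYP-D3(BJ)/def2-SVP in the gas phase. With it goes a reaction energy of -33.4 kcal/mol between the separate, relaxed molecules of the two sides, in electronic energy at PBE0-D3(BJ)/def2-TZVP//B3LYP-D3(BJ)/def2-SVP in the gas phase. Set against B3LYP-D3(BJ)/def2-SVP, PBE0-D3(BJ)/def2-TZVP//B3LYP-D3(BJ)/def2-SVP raises the barrier, counted from the separated molecules, by 1.4 kcal/mol; both barriers are in electronic energy in the gas phase.

The last of the three gives a barrier of 19.8 kcal/mol above the separated molecules, in electronic energy at ωB97M-V/def2-TZVP//B3LYP-D3(BJ)/def2-SVP in the gas phase. With it goes a reaction energy of -30.4 kcal/mol between the separate, relaxed molecules of the two sides, in electronic energy at ωB97M-V/def2-TZVP//B3LYP-D3(BJ)/def2-SVP in the gas phase. Set against B3LYP-D3(BJ)/def2-SVP, ωB97M-V/def2-TZVP//B3LYP-D3(BJ)/def2-SVP raises the barrier, counted from the separated molecules, by 6.2 kcal/mol; both barriers are in electronic energy in the gas phase.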